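On the left of this step an isopropyl group is bonded to an oxygen, and the nitrogen next to that oxygen carries a methyl group and a hydroxymethyl group: `C[N:6](CO)[O:4][CH:5](C)C>>C[N+:6](CO)([O-:4])[CH:5](C)C`.

A class here gathers steps in which the same bonds change; in this step a carbon-nitrogen bond forms and a carbon-oxygen bond breaks; its fellow members are steps that start from one molecule, from two public data sets, recomputed here. The class takes in which changing bonds share an atom and leaves out all else in a structure; in size the members go up to 10 non-hydrogen atoms.

In the starting material the three reacting atoms form a chain with O4 in the middle, N6 on one side and C5 on the other. O4 has those two neighbours and no others. N6 has three neighbours: O4 and two carbons. C5 is the central carbon of the isopropyl group, and it bears one hydrogen and two methyl groups as well as O4. The starting material has no ring and no formal charge. The hydroxymethyl group carries an oxygen of its own, one carbon away from N6, and that oxygen has no label in the reaction. Both changing bonds meet at C5: C5-O4 breaks and C5-N6 forms, in the same step. The product is an amine oxide with the isopropyl group on N6. N6 has four neighbours and a formal positive charge, and O4, with N6 as its one neighbour, has a formal negative charge.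

In this class one molecule passes through the saddle point; its barriers here are measured from the minimum at the reactant end of the path, at B3LYP-D3(BJ)/def2-SVP, gas phase, on that level's own geometries and harmonic frequencies. Zero-point energy is what a molecule's vibrations keep at absolute zero; a barrier takes in its change from starting point to saddle point. A correction of -2.0 kcal/mol leads from this step's barrier of 70.8 kcal/mol in electronic energy to 68.8 kcal/mol with zero-point energy. Over 111 counted steps of the class: a median correction of -1.9 kcal/mol, -2.2 kcal/mol to -1.4 kcal/mol for four in five; this step's correction lies inside that range. With only the electronic barrier of a further step in hand: take off 1.9 kcal/mol, keep 0.5 kcal/mol as margin; at least four of five counted steps lay inside. For this step the median correction gives 68.9 kcal/mol, the computed barrier 68.8 kcal/mol: a gap of 0.1 kcal/mol, inside the margin.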